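`[c:9]12c(c(c(c[cH:6]1)OC)N)c[cH:4][n:5]2-[c:2]1[c:8]2c(ccc[cH:7]2)nc(C)[cH:1]1`

The part that moves is the bond N5-C2, the single link between an indole unit and a quinoline unit in `[c:9]12c(c(c(c[cH:6]1)OC)N)c[cH:4][n:5]2-[c:2]1[c:8]2c(ccc[cH:7]2)nc(C)[cH:1]1`. The motion is the passage of two linked aromatic rings through one plane. On the indole side, N5 belongs to the pyrrole ring, where its bonded neighbours are C4 and C9. The benzene ring of the indole carries a methoxy group and, on the adjacent carbon, an amino group. The amino-bearing carbon is bonded to the fusion carbon that is not C9, and H6 sits on the ring carbon bonded to C9. The source of structures and energies is OrbMol v2 (a neural network potential). On the quinoline side, C2 belongs to the pyridine ring, where its bonded neighbours are C1 and C8. A methyl group sits on the carbon bonded to C1, beside the ring nitrogen, and H7 sits on the benzene ring carbon bonded to C8. The methoxy, amino and methyl groups all stand on outer edges, away from the axis. Of the four atoms beside the axis, C4 bears a hydrogen, C9 belongs to a fused ring, C1 bears a hydrogen and C8 belongs to a fused ring.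

The drawing leaves several matters open. Which atoms of one ring system face which atoms of the other as the two pass through the plane? How far does the angle between the ring planes travel along the path? Which hydrogens come nearest each other on the two edges? Do the axis bond and the angle at C2 change? How much energy does the passage take, and do the two ends differ?

At the saddle point C9 faces C1 and C4 faces C8. The passage with C9 facing C8 was not computed. The angle between the two ring planes goes from about 55° at the start to 7° in the transition structure and to about 55° at the end. At the saddle point the torsion C9-N5-C2-C8 comes to 174°. Each edge of the passage carries one pair of hydrogens. Where C9 passes C1, H6···H1 closes to 1.76 Å in the transition structure. On the edge where C4 faces C8, the closest contact at the saddle point is H4···H7 at 1.70 Å. The axis and the angle at C2 complete the geometry. N5-C2 stays at 1.41 Å throughout. The angle N5-C2-C1 is 120° at the start, 119° at the transition state and 120° at the end.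

Start and end carry the same drawing, and the path runs from one minimum over one saddle point to the other minimum. Barriers count from the starting minimum, in gas-phase electronic energy. Passage from the start to the saddle point meets a 14.8 kcal/mol barrier. The path started from a single starting conformer. End minus start is 0.0 kcal/mol, too little to call one the lower. The potential imitates ωB97M-V with def2-TZVPD.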